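Let us read the board first, `N#CC[N:8]=[N+:5]=[N-:2].COC(OC)[C:7](C)=[CH2:3]>>COC(OC)[C@@:7]1(C)[N:2]=[N:5][N:8](CC#N)[CH2:3]1`, and see what sits on the reacting atoms. N8 carries the cyanomethyl group, N5 stands in the middle of the azide, and N2 is the terminal nitrogen with no substituent. C3 is the methylene end of the alkene, and C7 bears a methyl group and a dimethoxymethyl group. The step drawn here, read from left to right, is a 1,3-dipolar cycloaddition of an azide to an alkene. In the product we find N8-C3 and N2-C7 as the two new bonds, and the ring holds five atoms. C3-C7 drops to a single bond, and N8-N5 drops to a single bond.

What should the climb look like from these structures alone? The forecaster reasoned that distorting both partners and partly losing pi bonding would make up the barrier. The forecaster thought the cyano group should make the azide slightly more electrophilic. It expected the alkene to act as a plain olefin, and it expected the two groups on C7 to raise the distortion cost somewhat. It concluded that this addition would be no fast process. The forecaster argued that two new sigma bonds in place of two pi bonds should leave the product clearly below the reactants. It expected the new quaternary carbon beside the dimethoxymethyl group to temper that gain.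

We need a convention before we write any energy on the board: here the level is ωB97M-V/def2-TZVP//B3LYP-D3(BJ)/def2-SVP in the gas phase, energies are told in electronic energy and a barrier is measured from the separated molecules, save where something else is named. The calculation finds a barrier of 16.3 kcal/mol at ωB97M-V/def2-TZVP//B3LYP-D3(BJ)/def2-SVP in the gas phase, in electronic energy, above the separated molecules. The blind forecast of 21.0 kcal/mol for the barrier in electronic energy above the separated molecules at ωB97M-V/def2-TZVP//B3LYP-D3(BJ)/def2-SVP in the gas phase proved 4.7 kcal/mol too high.

Now we walk through the kinds of energy. First we write down a barrier of 17.5 kcal/mol at ωB97M-V/def2-TZVP//B3LYP-D3(BJ)/def2-SVP in the gas phase, in electronic energy with zero-point energy, above the separated molecules. Next comes a barrier of 16.9 kcal/mol at ωB97M-V/def2-TZVP//B3LYP-D3(BJ)/def2-SVP in the gas phase, in enthalpy, above the separated molecules. The activation quantity that enters a rate is the difference between the saddle point and the separated reactants in a chosen standard state. For that kind of energy we have a barrier of 31.2 kcal/mol at ωB97M-V/def2-TZVP//B3LYP-D3(BJ)/def2-SVP in the gas phase, in free energy (harmonic, 1 atm), above the separated molecules. A different treatment of the low modes brings a barrier of 31.6 kcal/mol at ωB97M-V/def2-TZVP//B3LYP-D3(BJ)/def2-SVP in the gas phase, in free energy (low modes after Grimme, 1 atm), above the separated molecules. Turning to the standard state, the harmonic treatment gives a barrier of 29.3 kcal/mol at ωB97M-V/def2-TZVP//B3LYP-D3(BJ)/def2-SVP in the gas phase, in free energy (harmonic, 1 M), above the separated molecules. With the low modes after Grimme we reach a barrier of 29.8 kcal/mol at ωB97M-V/def2-TZVP//B3LYP-D3(BJ)/def2-SVP in the gas phase, in free energy (low modes after Grimme, 1 M), above the separated molecules.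

Now we keep the geometries and change the level of theory. With the saddle point and the minima on both sides kept as optimised at B3LYP-D3(BJ)/def2-SVP, the barrier in electronic energy above the separated molecules in the gas phase comes to 9.5 kcal/mol at B3LYP-D3(BJ)/def2-SVP, 17.5 kcal/mol at B3LYP/6-31G(d), 14.2 kcal/mol at PBE0-D3(BJ)/def2-TZVP and 16.3 kcal/mol at ωB97M-V/def2-TZVP. Going from B3LYP-D3(BJ)/def2-SVP to B3LYP/6-31G(d)//B3LYP-D3(BJ)/def2-SVP, in electronic energy in the gas phase, raises the barrier, counted from the separated molecules, by 8.0 kcal/mol. Going from B3LYP-D3(BJ)/def2-SVP to PBE0-D3(BJ)/def2-TZVP//B3LYP-D3(BJ)/def2-SVP, in electronic energy in the gas phase, raises the barrier, counted from the separated molecules, by 4.7 kcal/mol.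

Where does the step lead? The path ends at a reaction energy of -27.7 kcal/mol at ωB97M-V/def2-TZVP//B3LYP-D3(BJ)/def2-SVP in the gas phase, in electronic energy, between the minima at the two ends of the path. The geometry's own level gives a reaction energy of -23.0 kcal/mol at B3LYP-D3(BJ)/def2-SVP in the gas phase, in electronic energy, between the minima at the two ends of the path. We also note a reaction energy of -36.1 kcal/mol at ωB97M-V/def2-TZVP//B3LYP-D3(BJ)/def2-SVP in the gas phase, in electronic energy, between the separate, relaxed molecules of the two sides. The blind forecast of -26.0 kcal/mol for the reaction energy in electronic energy between the separate, relaxed molecules of the two sides at ωB97M-V/def2-TZVP//B3LYP-D3(BJ)/def2-SVP in the gas phase proved 10.1 kcal/mol too high.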